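`CCC(=O)[N-:5][N+:7](C)=[CH2:9].c1cc([C:1]#[CH:8])co1>>CCC(=O)[N:5]1[N:7](C)[CH2:9][C:1](c2ccoc2)=[CH:8]1`

`CCC(=O)[N-:5][N+:7](C)=[CH2:9].N#CC[C:1]#[CH:8]>>CCC(=O)[N:5]1[N:7](C)[CH2:9][C:1](CC#N)=[CH:8]1`

Each of the two reactions drawn here, read from left to right, is a 1,3-dipolar cycloaddition of an azomethine imine to an alkyne.

The single change between the two drawings is the group on C1 of the alkyne: the 3-furyl member has a furan ring there, and the cyanomethyl member has a methylene carrying a cyano group. Everything else is shared. Both members use one azomethine imine, a chain of C9, N7 and N5. C9 is a methylene end, double-bonded to N7. N7 carries a methyl group and the positive charge. N5 carries the negative charge and a propanoyl group. Each alkyne is terminal: C8 carries its hydrogen, and C1 carries the varied group.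

Two bonds form in both members: C9-C1 and N5-C8. No bond breaks as drawn. C9-N7 drops to a single bond, and C1-C8 drops to a double bond. The varied group stands directly on C1, an atom that gains a bond. In the cyanomethyl member, the methylene separates the cyano group from C1.

Each product is a neutral five-membered ring with two adjacent nitrogens. The ring runs through N5, N7, C9, C1 and C8. N5 keeps the propanoyl group, N7 keeps the methyl group, and C9 is now a ring methylene. C8 keeps its hydrogen, and C1 holds the 3-furyl group or the cyanomethyl group.

The zero of both barriers is the separated molecules; each structure is optimised at B3LYP-D3(BJ)/def2-SVP, and the harmonic frequencies are computed on it at the same level; which barrier is the lower is said only for gaps over 1.0 kcal/mol; all barriers here come from one level, B3LYP-D3(BJ)/def2-SVP, in the gas phase; to get the zero-point-corrected energy, the harmonic vibrations' zero-point energy is added to the electronic energy.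

In electronic energy the calculation gives 9.6 kcal/mol for the 3-furyl member and 6.8 kcal/mol for the cyanomethyl member: the two lie 2.8 kcal/mol apart, and the cyanomethyl member has the lower barrier.

In the zero-point-corrected energy the barrier is 10.6 kcal/mol for the 3-furyl member and 8.0 kcal/mol for the cyanomethyl member; the gap is 2.6 kcal/mol, and the lower barrier is the cyanomethyl member's.

The barriers move by +1.0 kcal/mol for the 3-furyl member and by +1.2 kcal/mol for the cyanomethyl member between electronic energy and the zero-point-corrected energy; taken as the cyanomethyl member's barrier less the 3-furyl member's, the gap is -2.8 kcal/mol in electronic energy and -2.6 kcal/mol in the zero-point-corrected energy, a move of 0.2 kcal/mol.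

Among 147 counted pairs that 168 reactions of the class form, the same change of the kind of energy moves a barrier by 1.0 kcal/mol in the median and a pair's gap by 0.2 kcal/mol, sizes without sign; eight of ten gaps move by 0.3 kcal/mol or less; where the gap is called in electronic energy, in 103 pairs, the order holds in the zero-point-corrected energy in 101, turns in none and is too close to call in 2; the class's count takes in this pair too.

If a further pair of this class is in question, the estimate of the gap in the zero-point-corrected energy is the gap in electronic energy, to within 0.3 kcal/mol in eight cases of ten; a barrier by itself moves by 1.0 kcal/mol in the median, at least twice as far as a gap (0.2 kcal/mol); the 0.3 kcal/mol comes from the spread of the gaps' moves and says nothing of the error of the harmonic treatment.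

This pair's own move of the gap, 0.2 kcal/mol, lies within the 0.3 kcal/mol that covers eight cases of ten; and the order stands: the lower barrier is the cyanomethyl member's in electronic energy and in the zero-point-corrected energy.

How often such an estimate holds was counted on some computed cases of the class; for further cases it may hold less often.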